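`[N-:7]=[N+:1]=[O:8].C/[CH:5]=[CH:6]/CC#N>>C[C@@H:5]1[O:8][N:1]=[N:7][C@H:6]1CC#N`

`[N-:7]=[N+:1]=[O:8].C/[CH:5]=[CH:6]/C1CCCC1>>C[C@@H:5]1[O:8][N:1]=[N:7][C@H:6]1C1CCCC1`

Taken from left to right as drawn, each of the two reactions is a 1,3-dipolar cycloaddition of nitrous oxide to an alkene.

One group is swapped between the two: the cyanomethyl member has a cyanomethyl group on C6, joined through its methylene carbon, where the cyclopentyl member has a cyclopentyl group, joined through a ring carbon. On the left-hand side of each reaction stand two molecules: nitrous oxide, with its atoms in the chain N7, N1, O8, and an alkene with a double bond between C5 and C6 and a methyl group on C5. On the right-hand side stands one molecule, with a five-membered ring made of C5, O8, N1, N7 and C6. In both members, that ring has two bonds that the left-hand side lacks: O8-C5 is a new bond, and N7-C6 is a new bond. The C5-C6 double bond drops to a single bond, and O8-N1 drops to a single bond. The formal charges on N7 and N1 are gone. The swapped group sits directly on C6, an atom whose bonds change: on the left-hand side that atom is an alkene carbon, and on the right-hand side it is a ring carbon bonded to N7.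

The four numbers rest on the structures optimised at B3LYP-D3(BJ)/def2-SVP, on which the harmonic frequencies are computed at the same level; one definition serves both members: right-hand side less left-hand side, taken between the separate, relaxed molecules of the two sides; what is compared throughout is the reaction energy at B3LYP-D3(BJ)/def2-SVP in the gas phase; two reaction energies within 1.0 kcal/mol of each other are too close to call; otherwise the more negative one is named as the lower; each free energy is that of ideal gases at 1 atm and 298.15 K; both reactions join two molecules into one; the entropy lost with the free motion of two molecules enters only the free energy, with a plus sign.

The cyanomethyl member's reaction energy in electronic energy amounts to -8.0 kcal/mol, the cyclopentyl member's to -10.0 kcal/mol: a difference of 2.0 kcal/mol, and the cyclopentyl member lies lower.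

Taken in free energy, the reaction energy is 6.1 kcal/mol in the cyanomethyl member's case and 5.5 kcal/mol in the cyclopentyl member's, 0.6 kcal/mol from each other: no lower member is named.

The difference, the cyclopentyl member's reaction energy less the cyanomethyl member's, is what a formal exchange would cost or give: the cyclopentyl member's reaction forwards together with the cyanomethyl member's backwards.

On going from electronic energy to free energy the reaction energy of the cyanomethyl member shifts by +14.1 kcal/mol, the one of the cyclopentyl member by +15.5 kcal/mol; that takes the difference from -2.0 kcal/mol to -0.6 kcal/mol: a change of 1.4 kcal/mol.

From 211 reactions of this class 242 pairs were formed and counted: this change of the kind of energy shifts a reaction energy by 14.5 kcal/mol and the difference within a pair by 0.4 kcal/mol, median sizes; in eight pairs out of ten the difference changes by at most 0.9 kcal/mol; 177 pairs can be ranked in electronic energy, and in free energy the ranking is unchanged in 162, reversed in none and lost, as too close, in 15; this pair is one of the pairs counted for the class.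

Given a further pair from this class, estimate the difference in free energy by the one in electronic energy; eight times out of ten the two lie within 0.9 kcal/mol; in 162 of the 177 ranked pairs the lower member stays the same; for a single reaction energy the median shift is 14.5 kcal/mol: at least twice a difference's 0.4 kcal/mol; whether the harmonic treatment is right in itself, these counts do not say.

Held against that rule, this pair's difference changes by 1.4 kcal/mol, outside the rule's 0.9 kcal/mol; the ranking that can be given in electronic energy, with the cyclopentyl member lower, is too close to call in free energy.

How often such an estimate holds was counted on some computed cases of the class; for further cases it may hold less often.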